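A forecaster working blind on this case could see the drawn structures, the bonds that change, the level and the medium, and it could see no computed number. Barrier, distances and bond orders lay beyond its view. The reaction as drawn is `C1CC1[C:5]([CH:3]=[C:1]=[O:4])=[O:6].C[C:7](C(F)(F)F)=[O:8]>>C[C@:7]1(C(F)(F)F)[O:6][C:5](C2CC2)=[CH:3][C:1](=[O:4])[O:8]1`. The step drawn here, read from left to right, is a [4+2] cycloaddition of an alpha-oxoketene with a carbonyl compound to a 1,3-dioxin-4-one. Partner A is `[O:4]=[C:1]=[CH:3][C:5](=[O:6])C1CC1`, which bears C1, C3, O4, C5 and O6, and partner B is `C[C:7](=[O:8])C(F)(F)F`, which bears C7 and O8.

In partner A the central ketene carbon C1 is bonded to O4 and to C3, and C3 is bonded to C5, which bears O6 and the cyclopropyl group. In partner B the carbon C7 bears a methyl group, a trifluoromethyl group and O8. Two bonds form, O6-C7 and C1-O8. Read from the drawings, C5-C3 rises to a double bond, while O6-C5, C3-C1 and C7-O8 each drops to a single bond. The product as drawn holds a six-membered ring with two ring oxygens.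

From these structures one would expect C1 to be strongly electrophilic. The forecaster reasoned that the lone pairs of O8 would engage C1, and it judged C1-O8 to be the shorter contact at the transition state. The forecaster argued that O6 would attack C7 as a nucleophile, and it pictured O6-C7 as still long at that point. The trifluoromethyl group should pull electron density from C7, and that pull should make C7 a better acceptor and O8 a poorer donor. The ketone should therefore meet a barrier below that of an ordinary ketone. The forecaster expected a strongly exothermic step, since a cumulene and a carbonyl would give way to an ester and an enol ether. It concluded that the transition state should sit early on the path.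

The calculation takes up these points one at a time, beginning with the geometry. The optimised structure of the transition state has O6-C7 at 2.03 Å at the transition state. The forecast of 2.25 Å for O6-C7 came out 0.22 Å too long. The other new bond appears with C1-O8 at 2.06 Å. The forecast of 1.85 Å for C1-O8 came out 0.21 Å too short. For comparison, the path ends with O6-C7 at 1.42 Å at the product end of the path and C1-O8 at 1.40 Å.

The electronic picture comes next. By bond order is meant the Wiberg bond order in the IAO basis, by charge the IAO charge, at B3LYP-D3(BJ)/def2-SVP. The forming bonds stand with an O6-C7 bond order of 0.25 at the transition state and a C1-O8 bond order of 0.22. The chain of partner A carries a C5-C3 bond order of 1.23, an O6-C5 bond order of 1.53 and a C3-C1 bond order of 1.43. The two remaining bonds carry an O4-C1 bond order of 2.08 and a C7-O8 bond order of 1.62. Between the partners, partner A has given up 0.04 e of charge at the transition state, and partner B has taken up 0.04 e of charge at the transition state.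

How far has the step come at the saddle point? O6-C7 has made 25% of its change in bond order at the transition state, and C1-O8 has made 22% of its change in bond order. On average the two forming bonds stand at 24% of their change in bond order. O6-C7 and C1-O8 are about equally far along at the transition state, and along the path O6-C7 and C1-O8 change together. The path has a single stage. The blind forecast that the transition state would be early holds: this is an early transition state.

The energies close the account. For these, what follows is electronic energy at ωB97M-V/def2-TZVP on geometries from B3LYP-D3(BJ)/def2-SVP in the gas phase wherever nothing else is named, with each barrier counted from the separated molecules. Across the whole step the calculation places a -29.8 kcal/mol reaction energy in electronic energy between the separate, relaxed molecules of the two sides at ωB97M-V/def2-TZVP//B3LYP-D3(BJ)/def2-SVP in the gas phase. Inside the encounter of the partners stands a barrier of 8.2 kcal/mol in electronic energy above the complex of the two partners at ωB97M-V/def2-TZVP//B3LYP-D3(BJ)/def2-SVP in the gas phase. Counted from the separate partners, the calculation arrives at a barrier of 1.5 kcal/mol in electronic energy above the separated molecules at ωB97M-V/def2-TZVP//B3LYP-D3(BJ)/def2-SVP in the gas phase. The blind forecast of 16.0 kcal/mol for the barrier in electronic energy above the separated molecules at ωB97M-V/def2-TZVP//B3LYP-D3(BJ)/def2-SVP in the gas phase came out 14.5 kcal/mol too high.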